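The path starts at the reactant end, with two molecules and none of the new bonds in place. The reaction as drawn is `N#CC[C:1](CC#N)=[S+:4][O-:7].c1coc([C:2]#[CH:6])n1>>N#CC[C:1]1(CC#N)[S:4][O:7][CH:6]=[C:2]1c1ncco1`.

On the left, C1 carries two cyanomethyl groups and is doubly bonded to S4, which bears a formal positive charge. S4 is joined to O7, which bears a formal negative charge. The partner is a terminal alkyne: C2 and C6 are joined by a triple bond, C6 carries the hydrogen, and C2 carries an oxazole ring, attached through the ring carbon between its oxygen and its nitrogen. In the product on the right, C1, S4, O7, C6 and C2 make up a new ring of five atoms. Both cyanomethyl groups stay on C1, the oxazole ring stays on C2, C6 keeps its hydrogen, and the formal charges are gone.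

The step drawn here, read from left to right, is a 1,3-dipolar cycloaddition of a sulfine (a thiocarbonyl oxide) to an alkyne.

Two bonds form, C1-C2 and O7-C6, and they close the ring. Each joins one end of the sulfine unit to one end of the alkyne. C1-S4 drops to a single bond, and C2-C6 drops to a double bond. S4-O7 is drawn as a single bond on both sides.

Where along the path does the transition state lie? The lengths and bond orders of the changing bonds are the measures for this; the bond orders are of Wiberg's kind, in the IAO basis. The transition state lies at 36% of the stretch of the path in which the bonds change. Judged by how far the bond changes have come, the transition state is early.

How high is that transition state? Unless something else is named, an energy here is an electronic energy at B3LYP-D3(BJ)/def2-SVP in the gas phase, and a barrier is counted from the complex of the two partners. The climb to it comes out as an 18.9 kcal/mol barrier in electronic energy above the complex of the two partners at B3LYP-D3(BJ)/def2-SVP in the gas phase. Beside it stands a 26.6 kcal/mol barrier in electronic energy above the complex of the two partners at ωB97M-V/def2-TZVP//B3LYP-D3(BJ)/def2-SVP in the gas phase.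

What do the two new bonds look like past the transition state? C1 is the carbon with the two cyanomethyl groups and C2 the carbon with the oxazole ring; O7 is the oxygen of the sulfine and C6 the alkyne carbon with the hydrogen. At 51% of the stretch of the path in which the bonds change the electronic energy at B3LYP-D3(BJ)/def2-SVP in the gas phase is 14.3 kcal/mol above the complex of the two partners, with C1-C2 at 2.24 Å (bond order 0.48), O7-C6 at 1.80 Å (0.63).

Do the two new bonds change together or one after the other? At the transition state, O7-C6 and C1-C2 are about equally far along. O7-C6 is half changed at 48% of the stretch of the path in which the bonds change, and C1-C2 is half changed at 52% of that stretch.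

What remains to look at is the ring of C1, S4, O7, C6 and C2. In the drawn product the two new bonds are single bonds, and C2-C6 is the double bond of the ring. At 99% of the stretch of the path in which the bonds change the electronic energy at B3LYP-D3(BJ)/def2-SVP in the gas phase is 39.2 kcal/mol below the complex of the two partners, with C1-C2 at 1.65 Å (bond order 0.93), O7-C6 at 1.37 Å (1.09). At 99% of that stretch the path is not yet at its end: the energy there lies 21.3 kcal/mol above the minimum at the product end of the path. The step has a reaction energy in electronic energy between the minima at the two ends of the path at B3LYP-D3(BJ)/def2-SVP in the gas phase that comes to -60.5 kcal/mol. The def2-SVP basis is too small for the bonds of oxidised sulfur. With the geometries unchanged, a better level, ωB97M-V/def2-TZVP, gives this step a reaction energy of -52.1 kcal/mol.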